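`CC(C)O[C:6]([N:9](C)[CH2:4][CH:3]=[CH2:7])=[CH2:2]`

One bond has to be made, C2-C7, and one has to be given up: N9-C4 breaks. I start from `CC(C)O[C:6]([N:9](C)[CH2:4][CH:3]=[CH2:7])=[CH2:2]`. C6 carries the isopropoxy group, the nitrogen N9 and a terminal methylene, C2. N9 carries a methyl group and the allyl chain C4, C3, C7.

I walk round the atoms. C2 is joined to C6, C6 to N9, N9 to C4, C4 to C3, C3 to C7. When C2-C7 forms, the loop is shut. At the saddle point the reacting atoms form a ring of six atoms, and its shape is a chair.

Now the other four bonds of that loop. C2-C6 drops to a single bond. C6-N9 rises to a double bond. C3-C7 drops to a single bond. C4-C3 rises to a double bond. I write down what comes out: `CC(C)O/[C:6](=[N:9]/C)[CH2:2][CH2:7][CH:3]=[CH2:4]`. The allyl chain now hangs on C2 through C7, and C4 is the new terminal methylene. That settles the step.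

The saddle point and the minima on both sides were optimised at B3LYP-D3(BJ)/def2-SVP. All other levels are single points on those geometries.

What is open? How high is the barrier at the level of the geometries? What does the dispersion term do to it? What does each of the other levels do to it? How does the reaction energy come out?

I fix the convention before any energy: unless something else is named, an energy here is an electronic energy at B3LYP-D3(BJ)/def2-SVP in the gas phase, and a barrier is counted from the reactant at its lowest located minimum.

Shifts come before the barriers. I begin with the dispersion term: at B3LYP-D3(BJ)/def2-SVP, in electronic energy, the D3(BJ) dispersion term lowers the barrier, counted from the reactant at its lowest located minimum, by 3.2 kcal/mol. Next I keep everything and change the basis set: set against B3LYP-D3(BJ)/def2-SVP, B3LYP-D3(BJ)/def2-TZVP//B3LYP-D3(BJ)/def2-SVP lowers the barrier, counted from the reactant at its lowest located minimum, by 1.1 kcal/mol, both in electronic energy in the gas phase. Then the remaining level: set against B3LYP-D3(BJ)/def2-SVP, ωB97X-D/def2-TZVP//B3LYP-D3(BJ)/def2-SVP raises the barrier, counted from the reactant at its lowest located minimum, by 5.0 kcal/mol, both in electronic energy in the gas phase.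

Now the barriers themselves, in that order. For the level of the geometries the calculation finds a barrier of 30.9 kcal/mol in electronic energy above the reactant at its lowest located minimum at B3LYP-D3(BJ)/def2-SVP in the gas phase. With the dispersion term left out I get a barrier of 34.1 kcal/mol in electronic energy above the reactant at its lowest located minimum at B3LYP/def2-SVP//B3LYP-D3(BJ)/def2-SVP in the gas phase. The single point with the other basis set yields a barrier of 29.8 kcal/mol in electronic energy above the reactant at its lowest located minimum at B3LYP-D3(BJ)/def2-TZVP//B3LYP-D3(BJ)/def2-SVP in the gas phase. The remaining single point has a barrier of 36.0 kcal/mol in electronic energy above the reactant at its lowest located minimum at ωB97X-D/def2-TZVP//B3LYP-D3(BJ)/def2-SVP in the gas phase.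

The reaction energies are left, same order. The optimised minima show a reaction energy in electronic energy between the separate, relaxed molecules of the two sides at B3LYP-D3(BJ)/def2-SVP in the gas phase that comes to -14.7 kcal/mol. Next stands a reaction energy in electronic energy between the separate, relaxed molecules of the two sides at B3LYP/def2-SVP//B3LYP-D3(BJ)/def2-SVP in the gas phase that comes to -14.6 kcal/mol. Then comes a reaction energy in electronic energy between the separate, relaxed molecules of the two sides at B3LYP-D3(BJ)/def2-TZVP//B3LYP-D3(BJ)/def2-SVP in the gas phase that comes to -15.3 kcal/mol. I close with a reaction energy in electronic energy between the separate, relaxed molecules of the two sides at ωB97X-D/def2-TZVP//B3LYP-D3(BJ)/def2-SVP in the gas phase that comes to -16.0 kcal/mol.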